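`CC[C:8](=O)[O:7]/[C:2](C)=[N:9]/c1ccc(C(F)(F)F)cc1`

Right, let's look at what is drawn on the board. C8 is a carbonyl carbon that carries an ethyl group, and it is tied through O7 to C2. C2 carries a methyl group and stands double-bonded to N9, and N9 carries a phenyl ring with a trifluoromethyl group on it. Here is the whole step: `CC[C:8](=O)[O:7]/[C:2](C)=[N:9]/c1ccc(C(F)(F)F)cc1>>CC[C:8](=O)[N:9](c1ccc(C(F)(F)F)cc1)[C:2](C)=[O:7]`

The step drawn here, read from left to right, is a Mumm rearrangement.

We can read the changes off the drawing. The N9-C8 bond forms and the O7-C8 bond breaks. C2-O7 rises to a double bond and C2-N9 drops to a single bond. The saddle point and the minima on both sides are optimised at B3LYP-D3(BJ)/def2-SVP, and every other level is a single point on those geometries. How high is the barrier of this step, and how far does that number differ from level to level?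

One convention for the board: what follows is electronic energy at B3LYP-D3(BJ)/def2-SVP in the gas phase, with each barrier counted from the minimum at the reactant end of the path, wherever nothing else is named.

We write up the shifts one at a time, beginning with the first single point: in electronic energy in the gas phase, the change from B3LYP-D3(BJ)/def2-SVP to B3LYP/6-31G(d)//B3LYP-D3(BJ)/def2-SVP moves the barrier, counted from the minimum at the reactant end of the path, by 0.6 kcal/mol: the two values count as about the same. For a change of basis set alone, in electronic energy in the gas phase, the change from B3LYP-D3(BJ)/def2-SVP to B3LYP-D3(BJ)/6-31G(d)//B3LYP-D3(BJ)/def2-SVP moves the barrier, counted from the minimum at the reactant end of the path, by 0.3 kcal/mol: the two values count as about the same. The same question with the other basis set brings us to this: in electronic energy in the gas phase, the change from B3LYP-D3(BJ)/def2-SVP to B3LYP-D3(BJ)/def2-TZVP//B3LYP-D3(BJ)/def2-SVP moves the barrier, counted from the minimum at the reactant end of the path, by 0.3 kcal/mol: the two values count as about the same. Now we put another functional on the original basis set: in electronic energy in the gas phase, the change from B3LYP-D3(BJ)/def2-SVP to PBE0-D3(BJ)/def2-SVP//B3LYP-D3(BJ)/def2-SVP moves the barrier, counted from the minimum at the reactant end of the path, by 0.1 kcal/mol: the two values count as about the same. The last single point remains, and for this saddle point, in electronic energy in the gas phase, the change from B3LYP-D3(BJ)/def2-SVP to ωB97M-V/def2-TZVP//B3LYP-D3(BJ)/def2-SVP raises the barrier, counted from the minimum at the reactant end of the path, by 2.3 kcal/mol.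

With the shifts on the board, we turn to the barriers themselves: on the geometries optimised at B3LYP-D3(BJ)/def2-SVP, the saddle point's and those of the minima on both sides, the barrier in electronic energy above the minimum at the reactant end of the path in the gas phase comes to 16.0 kcal/mol at B3LYP-D3(BJ)/def2-SVP, 16.6 kcal/mol at B3LYP/6-31G(d), 15.7 kcal/mol at B3LYP-D3(BJ)/6-31G(d), 15.7 kcal/mol at B3LYP-D3(BJ)/def2-TZVP, 15.9 kcal/mol at PBE0-D3(BJ)/def2-SVP and 18.3 kcal/mol at ωB97M-V/def2-TZVP.

What about the two ends of the path? We begin with a reaction energy that comes to -14.3 kcal/mol between the minima at the two ends of the path, in electronic energy at B3LYP-D3(BJ)/def2-SVP in the gas phase. The next entry on the board is a reaction energy that comes to -11.4 kcal/mol between the minima at the two ends of the path, in electronic energy at B3LYP/6-31G(d)//B3LYP-D3(BJ)/def2-SVP in the gas phase. Beside it we write a reaction energy that comes to -13.1 kcal/mol between the minima at the two ends of the path, in electronic energy at B3LYP-D3(BJ)/6-31G(d)//B3LYP-D3(BJ)/def2-SVP in the gas phase. The following line carries a reaction energy that comes to -12.2 kcal/mol between the minima at the two ends of the path, in electronic energy at B3LYP-D3(BJ)/def2-TZVP//B3LYP-D3(BJ)/def2-SVP in the gas phase. Under that goes a reaction energy that comes to -14.9 kcal/mol between the minima at the two ends of the path, in electronic energy at PBE0-D3(BJ)/def2-SVP//B3LYP-D3(BJ)/def2-SVP in the gas phase. The bottom line of the board holds a reaction energy that comes to -12.6 kcal/mol between the minima at the two ends of the path, in electronic energy at ωB97M-V/def2-TZVP//B3LYP-D3(BJ)/def2-SVP in the gas phase.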